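The substrate `CC(N)(CCCO)C(=O)O` has a central carbon that bears a methyl group, an amino group, a carboxylic acid group and a three-carbon chain ending in a hydroxyl group. The labelled reaction is `CC(N)(C[CH2:7][CH2:1][OH:5])[C:9](O)=[O:2]>>CC1(N)C[CH2:7][C:9]1(O)[OH:2].[O:5]=[CH2:1]`. In these labels C9 is the acid carbon and O2 its doubly bonded oxygen. The chain carries C7 and then C1, with the hydroxyl group O5 and H5 on C1. Between C7 and the central carbon lies one further methylene group. The second oxygen on C9 carries no label and stays on C9.

The cyclic product `CC1(N)C[CH2:7][C:9]1(O)[OH:2]` has a four-membered ring, and one ring carbon carries two hydroxyl groups. The other product is formaldehyde, `[CH2:1]=[O:5]`. Reading the two sides against each other, C7-C9 and O2-H5 form, while C1-C7 and O5-H5 break. C1-O5 rises to a double bond and C9-O2 drops to a single bond. At the transition state the reacting atoms form a ring of six atoms: H5, O5, C1, C7, C9 and O2. The methyl and amino groups are on none of these six atoms.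

The forecaster reasoned that the acid carbonyl would give up its conjugation once C9 became a diol carbon. It reasoned that closing the four-membered ring would cost energy as well. In the forecaster's view the double bond of formaldehyde would be the only gain. The forecaster concluded that the step would be strongly endothermic. The forecaster inferred that a step this costly would have a late transition state. The forecaster judged that the forming ring and the lost conjugation would add to the demand of moving a hydrogen and a carbon in one event.

Within the cycle, the forecaster argued that H5 would move easily toward O2 along a soft coordinate. The forecaster thought that shifting H5 toward O2 would make C9 more willing to accept C7. It thought that the carbon migration would trail, since it would require stretching the strong C1-C7 bond and bending the chain into a ring. The forecaster expected O2-H5 to change before C7-C9. It expected one concerted stage over one transition state, with no intermediate.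

Two conventions apply to everything that comes next. Barriers are counted from the minimum at the reactant end of the path; unless something else is named they are given in electronic energy, in the gas phase, at B3LYP-D3(BJ)/def2-SVP. Bond orders are Wiberg bond orders in the IAO basis.

How many stages does the path have? The blind forecast that the path would run in one stage holds: the path has a single stage.

Within that stage there is a stretch in which the bonds change, and the four bonds that form or break are what to look at in the molecule there. The structure near the opening of that stretch is the place to begin. 1% into the stretch of the path in which the bonds change, the electronic energy at B3LYP-D3(BJ)/def2-SVP in the gas phase stands at 31.1 kcal/mol above the minimum at the reactant end of the path; C7-C9 is 2.59 Å long (bond order 0.02), O2-H5 is 1.67 Å long (0.10), C1-C7 is 1.77 Å long (0.91), O5-H5 is 0.97 Å long (0.77).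

Where on this stretch is the energy maximum? The transition state comes at 57% of the stretch of the path in which the bonds change. The four bonds are worth reading again at that structure, with attention on C7, which is bonded in the drawn structures to C1 on one side and to C9 on the other. 57% into the stretch of the path in which the bonds change, the electronic energy at B3LYP-D3(BJ)/def2-SVP in the gas phase stands at 75.3 kcal/mol above the minimum at the reactant end of the path; C7-C9 is 2.18 Å long (bond order 0.41), O2-H5 is 1.10 Å long (0.53), C1-C7 is 2.31 Å long (0.35), O5-H5 is 1.31 Å long (0.32). At 57% of that stretch the path is not yet at its end: the energy there lies 39.5 kcal/mol above the minimum at the product end of the path. The step as a whole has a reaction energy of 35.8 kcal/mol in electronic energy between the minima at the two ends of the path at B3LYP-D3(BJ)/def2-SVP in the gas phase.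

How high is the saddle point? The calculation gives a 75.3 kcal/mol barrier in electronic energy above the minimum at the reactant end of the path at B3LYP-D3(BJ)/def2-SVP in the gas phase, and beside it stands an 80.6 kcal/mol barrier in electronic energy above the minimum at the reactant end of the path at ωB97M-V/def2-TZVP//B3LYP-D3(BJ)/def2-SVP in the gas phase. The blind forecast of 58.0 kcal/mol for the barrier in electronic energy above the minimum at the reactant end of the path at B3LYP-D3(BJ)/def2-SVP in the gas phase lies 17.3 kcal/mol under the calculated value. Regarding the location of the saddle point, the blind forecast that the transition state would be late holds: judged by how far the bond changes have come, the transition state is late.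

What of the hydrogen, which passes from O5 to O2? Along the path O5-H5 and O2-H5 change together. And the two bonds that form? O2-H5 is further along than C7-C9 at the transition state. On their sequence along the path, the blind forecast that O2-H5 would change before C7-C9 along the path has the numbers leaning its way: they put O2-H5 ahead, though not by enough on every measure for a firm call.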